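`[BH3-:5][NH3+:3].COC/[N:7]=[CH:9]/c1ccccc1>>[BH2:5][NH2:3].COC[NH:7][CH2:9]c1ccccc1`

`[BH3-:5][NH3+:3].c1ccc(/[CH:9]=[N:7]/c2ncco2)cc1>>[BH2:5][NH2:3].c1ccc([CH2:9][NH:7]c2ncco2)cc1`

The two reactions drawn here belong to one class: read from left to right, each is a transfer of two hydrogens from an amine borane to an imine.

Both members start from the same amine borane, with B5 bonded to N3, H3 on N3 and H5 on B5. The hydrogens go to the same kind of imine unit in each case: N7 is doubly bonded to C9, and C9 carries a phenyl ring and one hydrogen. In both reactions H3-N3 breaks and H3-N7 forms, while B5-H5 breaks and H5-C9 forms. C9-N7 drops to a single bond.

The one group that changes sits on N7, an atom that gains a bond, and it is one atom away from C9. In the methoxymethyl member, N7 carries a methylene carbon, and that carbon carries an oxygen with a methyl group on it. In the oxazol-2-yl member, N7 is bonded directly to a ring carbon. That ring has five atoms: three carbons, one nitrogen and one oxygen. The carbon holding the link stands between the ring nitrogen and the ring oxygen.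

The boron product has B5 still bonded to N3, with two hydrogens on each atom and no formal charges drawn. The organic product of each member is a secondary amine: N7 holds the former H3, its group and C9, and C9 is now a benzylic carbon bearing the former H5 and its original hydrogen.

The zero of both barriers is the separated molecules; at 1.0 kcal/mol or less a gap counts as too close to call; one set of geometries, from B3LYP-D3(BJ)/def2-SVP, serves both kinds of energy, and the harmonic frequencies come from there too; the level B3LYP-D3(BJ)/def2-SVP and the gas phase apply to every barrier here; 298.15 K and 1 atm, ideal gas, are the conditions of the free energies; from two separated molecules a barrier in free energy also counts the free motion that is lost when the two move as one at the saddle point, which the electronic energy leaves out.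

For the methoxymethyl member the barrier in electronic energy is 5.9 kcal/mol, for the oxazol-2-yl member it is 3.3 kcal/mol; between the two lies a gap of 2.6 kcal/mol, the oxazol-2-yl member being the lower.

The methoxymethyl member comes to a barrier of 15.1 kcal/mol in free energy, the oxazol-2-yl member to one of 13.6 kcal/mol: the two lie 1.5 kcal/mol apart, and the oxazol-2-yl member has the lower barrier.

The barriers move by +9.2 kcal/mol for the methoxymethyl member and by +10.3 kcal/mol for the oxazol-2-yl member between electronic energy and free energy; the oxazol-2-yl member's barrier less the methoxymethyl member's makes a gap of -2.6 kcal/mol before the change and of -1.5 kcal/mol after, a move of 1.1 kcal/mol.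

Over 78 counted pairs, made of 80 reactions of this class, by size, the median move is 10.5 kcal/mol for a barrier and 0.6 kcal/mol for a gap, and eight gaps of ten move by 1.1 kcal/mol or less; where the gap is called in electronic energy, in 46 pairs, the order holds in free energy in 34, turns in none and is too close to call in 12; this pair is one of those counted.

Should a further pair of this class come up, the gap in free energy is usually found within 1.1 kcal/mol of the gap in electronic energy; the barriers themselves move at least twice as far: 10.5 kcal/mol in the median against 0.6 kcal/mol; the 1.1 kcal/mol comes from the spread of the gaps' moves and says nothing of the error of the harmonic treatment.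

This pair's gap moves by 1.1 kcal/mol, within the allowance of 1.1 kcal/mol; the order of the two holds, with the oxazol-2-yl member the lower in electronic energy as in free energy.

How often such an estimate holds was counted on some computed cases of the class; for further cases it may hold less often.

With the geometries unchanged, a better level, ωB97M-V/def2-TZVP, gives electronic barriers of 13.1 kcal/mol for the methoxymethyl member and 8.6 kcal/mol for the oxazol-2-yl member.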